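Start at the reactant end, with every bond still as drawn. The starting material is `CC(=O)N/C(O)=C\O`, and with labels on the atoms that matter it reads `C[C:1](=O)[NH:4]/[C:5](O)=[CH:6]\O`. C1 is the carbonyl carbon of an acetyl group and is bonded to the nitrogen N4. N4 carries one hydrogen and is bonded on its other side to C5. C5 bears a hydroxyl group and is double-bonded to C6, which bears a hydrogen and a second hydroxyl group.

The product is `CC(=O)[C@@]1(O)N[C@H]1O`, with labels `C[C:1](=O)[C@:5]1(O)[C@H:6](O)[NH:4]1`. Here the acetyl group sits on carbon: C1 is now attached to C5. The nitrogen has closed onto C6, so N4, C5 and C6 make up a three-membered ring in the drawn product. To get there, C5-C1 forms, N4-C6 forms and N4-C1 breaks, while C5-C6 drops to a single bond. In the transition state the reacting atoms C1, N4, C5 and C6 form a ring of four atoms.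

For someone who thinks in terms of moving an acyl group from nitrogen to carbon, three questions come up. How high is the climb? Where on the path does the top lie? And does the acetyl group let go of nitrogen as it takes hold of carbon, or do these two events come one after the other?

Two conventions are needed for what comes next. For the energies, unless something else is named, an energy here is an electronic energy at B3LYP-D3(BJ)/def2-SVP in the gas phase, and a barrier is counted from the minimum at the reactant end of the path. For the bonds, by bond order is meant the Wiberg bond order in the IAO basis, by charge the IAO charge.

The place to look now is the acetyl carbon, which has a partner to leave and a partner to find, and the gap between the nitrogen and the outer alkene carbon. In the calculation, at 25% of the stretch of the path in which the bonds change the electronic energy at B3LYP-D3(BJ)/def2-SVP in the gas phase is 15.4 kcal/mol above the minimum at the reactant end of the path, with C5-C1 at 2.19 Å (bond order 0.06), N4-C6 at 2.40 Å (0.02), N4-C1 at 1.44 Å (0.98).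

Next comes the top of the path. Its position is quickly told: the transition state comes at 65% of the stretch of the path in which the bonds change. The computed climb to it is a barrier of 79.0 kcal/mol in electronic energy above the minimum at the reactant end of the path at B3LYP-D3(BJ)/def2-SVP in the gas phase. A single-point energy on the same geometries gives a barrier of 77.5 kcal/mol in electronic energy above the minimum at the reactant end of the path at ωB97M-V/def2-TZVP//B3LYP-D3(BJ)/def2-SVP in the gas phase.

Now the question of sequence for the acetyl group, which has one bond to make and one to give up. On that point, along the path N4-C1 lags behind C5-C1.

What remains is the product end. The things to check there are whether the small ring has its nitrogen-carbon bond in place, how the acetyl carbon is held on C5, and what is left between that carbon and the nitrogen it came from. The optimised path shows that at 99% of the stretch of the path in which the bonds change the electronic energy at B3LYP-D3(BJ)/def2-SVP in the gas phase is 41.2 kcal/mol above the minimum at the reactant end of the path, with C5-C1 at 1.49 Å (bond order 0.96), N4-C6 at 1.44 Å (0.97), N4-C1 at 2.06 Å (0.18).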